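What does the reaction `COC/[CH:6]=[CH:8]/COC/[CH:9]=[CH:1]/[CH:5]=[CH2:3]>>COC[C@H:6]1[CH2:3][CH:5]=[CH:1][C@H:9]2COC[C@@H:8]21` do to its bonds, and what does each reacting atom carry as drawn?

As drawn, from left to right, this step is an intramolecular Diels-Alder reaction.

The reactant `[CH2:3]=[CH:5]/[CH:1]=[CH:9]/COC/[CH:8]=[CH:6]/COC` is one open chain with three carbon-carbon double bonds and two ether oxygens. At one end stands the diene. C3 is a methylene end, doubly bonded to C5; C5 is singly bonded to C1, and C1 is doubly bonded to C9. C3, C5 and C1 carry hydrogen and nothing else. C9 carries one hydrogen and the tether, which is a methylene group, an oxygen and a second methylene group, three atoms in all, and this tether runs to C8. C8 is doubly bonded to C6, and this pair of atoms is the dienophile. C8 carries one hydrogen besides the tether. C6 carries one hydrogen and a methoxymethyl group, which ends the chain. On each of C9, C8 and C6 the neighbouring atom outside the reacting set is a methylene carbon bonded to an oxygen, and no oxygen is bonded directly to a reacting atom.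

Two bonds form. C3-C6 forms between the methylene end of the diene and the dienophile carbon with the methoxymethyl group. C9-C8 forms between the two carbons that carry the tether. In the diene, C5-C1 rises to a double bond. C3-C5 drops to a single bond, and C1-C9 drops to a single bond. In the dienophile, C6-C8 drops to a single bond.

The product `COC[C@H:6]1[CH2:3][CH:5]=[CH:1][C@H:9]2COC[C@H:8]12` has a new six-membered carbon ring fused to a new five-membered ring containing the tether oxygen. C9-C8 is the bond shared by the rings, C5-C1 is the one double bond, and C6, C8 and C9 are stereocentres, each carrying one hydrogen.

B3LYP-D3(BJ)/def2-SVP for energies, geometries and harmonic frequencies alike, an ideal gas at 298.15 K and 1 atm; in this class one molecule passes through the saddle point, and barriers count from the reactant at its lowest located minimum. Added here are the changes in zero-point energy and thermal enthalpy and the entropy term, which is minus the temperature times the change in entropy. A correction of +3.2 kcal/mol leads from 22.2 kcal/mol in electronic energy to 25.4 kcal/mol in free energy. One molecule keeps its translation and nearly all its rotation: the entropy term alone comes to +3.7 kcal/mol. Over 338 counted reactions of the class: a median of +4.1 kcal/mol, +2.8 kcal/mol to +5.1 kcal/mol for four in five; here it lies inside that range. For a further reaction of the class: its electronic barrier plus 4.1 kcal/mol, margin 1.3 kcal/mol: enough in at least four of five counted reactions. Here: 26.3 kcal/mol by the sum, 25.4 kcal/mol by the calculation: 0.9 kcal/mol apart, inside the margin.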